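`O=[S:5]1(=O)[CH2:7][CH:3]=[CH:2][C@H:4]1c1ncco1>>O=[S:5]=O.c1coc(/[CH:4]=[CH:2]\[CH:3]=[CH2:7])n1`

`O=[S:5]1(=O)[CH2:7][CH:3]=[CH:2][C@@H:4]1c1cccc(F)c1>>O=[S:5]=O.Fc1cccc(/[CH:4]=[CH:2]\[CH:3]=[CH2:7])c1`

The pair shown is made of two reactions of a single class: each time, from left to right as drawn, a cheletropic loss of sulfur dioxide from a 3-sulfolene to a diene.

The single change between the two structures is the group on C4: the oxazol-2-yl member carries an oxazol-2-yl ring there, the 3-fluorophenyl member a 3-fluorophenyl ring. The left-hand side of each reaction is one molecule, a five-membered ring made up of S5, C4, C2, C3 and C7, with two oxygen atoms on S5. The right-hand side is two molecules: sulfur dioxide, which holds S5, and an open-chain diene, which holds the four carbons C7, C3, C2 and C4. In both reactions C7-S5 breaks and C4-S5 breaks. C7-C3 rises to a double bond, and C2-C4 rises to a double bond. C3-C2 drops to a single bond. The changed group stands directly on C4, an atom whose bonds change, on each side of the arrow: on the left C4 is bonded to S5 and C2, and on the right it is an end carbon of the diene, doubly bonded to C2. In the oxazol-2-yl member the ring carbon between the ring oxygen and the ring nitrogen is the atom bonded to C4. In the 3-fluorophenyl member the fluorine stands further off, meta to the ring carbon bonded to C4.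

Only the level changes; the reaction energies stay electronic and in the gas phase; reaction energies are ranked with their signs, the more negative being the lower, and not ranked at 1.0 kcal/mol or less apart; right-hand side less left-hand side, taken between the separate, relaxed molecules of the two sides: that is either member's reaction energy; the structures of reactants and products were optimised once, at B3LYP-D3(BJ)/def2-SVP, and both levels use them.

The oxazol-2-yl member has a reaction energy of 0.9 kcal/mol at B3LYP-D3(BJ)/def2-SVP, the 3-fluorophenyl member one of 6.3 kcal/mol: a difference of 5.4 kcal/mol, and the oxazol-2-yl member lies lower.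

The reaction energies at ωB97M-V/def2-TZVP are 11.9 kcal/mol (the oxazol-2-yl member) and 15.9 kcal/mol (the 3-fluorophenyl member); the difference comes to 4.0 kcal/mol, and the lower value belongs to the oxazol-2-yl member.

The 3-fluorophenyl member's reaction energy less the oxazol-2-yl member's equals the energy of an exchange on paper, in which the 3-fluorophenyl member's reaction runs forwards and the oxazol-2-yl member's backwards.

Putting ωB97M-V/def2-TZVP in place of B3LYP-D3(BJ)/def2-SVP shifts the oxazol-2-yl member's reaction energy by +11.0 kcal/mol and the 3-fluorophenyl member's by +9.6 kcal/mol: the difference goes from +5.4 kcal/mol to +4.0 kcal/mol, a change of 1.4 kcal/mol.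

In this class, where 438 pairs of 294 reactions are counted, the median shift of a reaction energy is 9.0 kcal/mol in size, the median change of a difference 0.7 kcal/mol; eight in ten differences change by 1.4 kcal/mol or less; a lower member is named at B3LYP-D3(BJ)/def2-SVP in 330 pairs; at ωB97M-V/def2-TZVP that member stays lower in 295, gives way in none, and the call is too close in 35; the pairs counted for the class include this pair.

In the case of one more pair from this class, take the difference as it stands at B3LYP-D3(BJ)/def2-SVP and use that value at ωB97M-V/def2-TZVP: eight pairs out of ten stay within 1.4 kcal/mol; the lower member stays the lower in 295 of 330 pairs that can be ranked; a difference changes by 0.7 kcal/mol in the median, a reaction energy on its own shifts by 9.0 kcal/mol: at least twice as much; the accuracy of either level is not what these counts test.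

For this pair the rule is off by 1.4 kcal/mol, a miss within the 1.4 kcal/mol that covers eight pairs in ten; the ranking is the same both times: the oxazol-2-yl member lies lower at B3LYP-D3(BJ)/def2-SVP and at ωB97M-V/def2-TZVP.

How often such an estimate holds was counted on some computed cases of the class; for further cases it may hold less often.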